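`C[N+:4](=[CH2:8])[N-:3]C(=O)C(F)(F)F.C[CH:1]=[CH2:9]>>C[N:4]1[CH2:8][C@@H:1](C)[CH2:9][N:3]1C(=O)C(F)(F)F`

`C[N+:4](=[CH2:8])[N-:3]C(=O)C(F)(F)F.O=C[CH:1]=[CH2:9]>>C[N:4]1[CH2:8][C@H:1](C=O)[CH2:9][N:3]1C(=O)C(F)(F)F`

Taken from left to right as drawn, each of the two reactions is a 1,3-dipolar cycloaddition of an azomethine imine to an alkene.

Both reactions start from the same azomethine imine, `[CH2:8]=[N+:4](C)[N-:3]C(=O)C(F)(F)F`. In it, N4 carries a methyl group, a formal positive charge and a double bond to the methylene carbon C8, while N3 carries the formal negative charge and a trifluoroacetyl group. The other molecule on the left-hand side is an alkene, with C1 double-bonded to the terminal methylene carbon C9: propene, `[CH2:9]=[CH:1]C`, in the methyl member and acrolein, `[CH2:9]=[CH:1]C=O`, in the formyl member. On the right-hand side of each reaction stands a single product with a five-membered ring. That ring runs through N4, C8, C1, C9 and N3. In both members, the right-hand side has two bonds that the left-hand side lacks: C8-C1 forms and N3-C9 forms. C8-N4 drops to a single bond, C1-C9 drops to a single bond, and the formal charges on N3 and N4 are gone. The one group that changes is the substituent on C1: a methyl group in the methyl member, a formyl group in the formyl member. On the left-hand side it sits on the alkene carbon C1, and on the right-hand side on the ring carbon C1, between C8 and C9. On both sides, then, it stands directly on an atom whose bonds change.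

Only the level changes; the reaction energies stay electronic and in the gas phase; lower means more negative or less positive, and a lower member is named only where the two differ by more than 1.0 kcal/mol; both reaction energies are defined alike: the difference between the separate, relaxed molecules of the two sides, with the left-hand side subtracted; structures are not part of the comparison: reactants and products are those optimised at B3LYP-D3(BJ)/def2-SVP for both levels.

The methyl member has a reaction energy of -44.3 kcal/mol at B3LYP-D3(BJ)/def2-SVP, the formyl member one of -42.9 kcal/mol; the difference comes to 1.4 kcal/mol, and the lower value belongs to the methyl member.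

The reaction energies at ωB97M-V/def2-TZVP are -45.2 kcal/mol (the methyl member) and -43.8 kcal/mol (the formyl member): the methyl member is lower in reaction energy by 1.4 kcal/mol.

Run the formyl member's reaction forwards and the methyl member's backwards, on paper: the energy of that exchange is the formyl member's reaction energy less the methyl member's.

The step from B3LYP-D3(BJ)/def2-SVP to ωB97M-V/def2-TZVP changes the reaction energy of the methyl member by -0.9 kcal/mol and that of the formyl member by -0.9 kcal/mol; the difference is +1.4 kcal/mol both times: unchanged to the tenth.

The count for this class covers 288 pairs built from 303 reactions: 0.5 kcal/mol is the median size of a difference's change, 2.0 kcal/mol that of a reaction energy's shift; in eight pairs out of ten the change is 1.0 kcal/mol or less; a lower member is named at B3LYP-D3(BJ)/def2-SVP in 200 pairs; at ωB97M-V/def2-TZVP that member stays lower in 180, gives way in none, and the call is too close in 20; this pair is one of the pairs counted for the class.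

If a further pair from the class is to be judged, no correction is applied: the difference at B3LYP-D3(BJ)/def2-SVP is taken over at ωB97M-V/def2-TZVP, and eight times out of ten that misses by 1.0 kcal/mol or less; the ranking is kept in 180 of 200 ranked pairs; a difference changes by 0.5 kcal/mol in the median, a reaction energy on its own shifts by 2.0 kcal/mol: at least twice as much; the counts compare one setting with the other and give no verdict on either level.

In this pair the difference is the same to the tenth at both settings, within the rule's 1.0 kcal/mol; the methyl member stays the lower member, at B3LYP-D3(BJ)/def2-SVP and at ωB97M-V/def2-TZVP.

How often such an estimate holds was counted on some computed cases of the class; for further cases it may hold less often.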